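What sits on the reacting atoms? Read it off the drawing: `COC(=O)[C@@:4]12[C@](C)(OC)C[C@@H:3]([CH:7]=[CH:8]1)[O:1][C:5]2=O>>COC(=O)[C:4]1=[CH:8][CH:7]=[CH:3]C[C@@]1(C)OC.O=[C:5]=[O:1]`. The step drawn here, read from left to right, is a retro-Diels-Alder loss of carbon dioxide from the bicyclic adduct of a 2-pyrone and an alkene. Start at C4, a bridgehead with no hydrogen. It carries the methyl ester group, and its ring neighbours are C5, C8 and a quaternary carbon bearing a methyl group and a methoxy group. What is C5? It is a carbonyl carbon, double-bonded to its own oxygen and single-bonded to O1. O1 links it to C3, the other bridgehead, which bears one hydrogen and a methylene group, and that methylene group is bonded to the quaternary carbon. C3 is also bonded to C7, and C7 and C8 are the two alkene carbons of the adduct. You can count three two-atom bridges between C4 and C3: C5 with O1, C8 with C7, and the methylene group with the quaternary carbon. Which bonds change? Two bonds break, C4-C5 and C3-O1. Atoms C5 and O1 end up in carbon dioxide, `O=[C:5]=[O:1]`, where O1-C5 rises to a double bond. The other product is `COC(=O)[C:4]1=[CH:8][CH:7]=[CH:3]C[C@@]1(C)OC`, a six-membered ring with a new diene: C4-C8 rises to a double bond, C8-C7 drops to a single bond, and C7-C3 rises to a double bond. C4 is now an alkene carbon bearing the ester group, and C3 is an alkene carbon bearing one hydrogen. Harmonic frequencies, geometries and energies all come from B3LYP-D3(BJ)/def2-SVP, gas phase; both barriers are heights above the reactant at its lowest located minimum; throughout this class one molecule passes through the saddle point. The energy that vibrations keep at absolute zero, the zero-point energy, differs between starting point and saddle point: that difference is added to the electronic barrier. In electronic energy the barrier is 29.2 kcal/mol, with zero-point energy 26.7 kcal/mol: this step's correction comes to -2.5 kcal/mol. -2.6 kcal/mol is the median correction over 413 of the class's steps, and -2.7 kcal/mol to -2.4 kcal/mol holds four in five of them; the step told here lies inside that range. An estimate for a further step of the class: its electronic barrier with 2.6 kcal/mol taken off, give or take 0.2 kcal/mol; at least four counted steps in five bear that out. Here: 26.6 kcal/mol with the median correction, 26.7 kcal/mol by the calculation: 0.1 kcal/mol apart, inside the margin.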